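Notes to self on this one, starting with the groups around the reacting atoms as drawn: `[CH3:4][OH:7].C[C@H](c1ccoc1)[CH:1]=[O:8]>>[CH2:4]=[O:7].C[C@H](c1ccoc1)[CH2:1][OH:8]`. The step drawn here, read from left to right, is an uncatalysed transfer of two hydrogens from an alcohol to a carbonyl group. On the left stands methanol: C4 carries three hydrogens, H4 among them, and its oxygen O7 carries H7. The partner is an aldehyde. Its carbonyl carbon C1 is double-bonded to O8 and carries one hydrogen. The remaining neighbour of C1 is a stereocentre bearing a methyl group, a hydrogen and a furan ring, joined through a ring carbon that is not next to the ring oxygen. The furan ring stands one atom away from C1. Now the bonds. H4 goes from C4 to C1: H4-C4 breaks and H4-C1 forms. H7 goes from O7 to O8: O7-H7 breaks and H7-O8 forms. C4-O7 rises to a double bond, and C1-O8 drops to a single bond. New on the right: formaldehyde, with two hydrogens on C4, and a primary alcohol, with two hydrogens and the hydroxyl oxygen O8 on C1. Both barriers count from the separated molecules, at B3LYP-D3(BJ)/def2-SVP in the gas phase, with geometries and harmonic frequencies of that level; in this class two molecules meet at the saddle point. The energy that vibrations keep at absolute zero, the zero-point energy, differs between starting point and saddle point: that difference is added to the electronic barrier. For this step the calculation gives 20.9 kcal/mol in electronic energy and 18.8 kcal/mol with zero-point energy: its correction is -2.1 kcal/mol. 131 steps of the class are counted: their median correction is -2.4 kcal/mol, and four of five run from -2.9 kcal/mol to -2.0 kcal/mol; this step's correction lies inside that range. Taking 2.4 kcal/mol off the electronic barrier of each of these steps gave the one with zero-point energy to within 0.5 kcal/mol in at least four cases in five: the margin to keep. On this step the rule predicts 18.5 kcal/mol, the calculation finds 18.8 kcal/mol, 0.3 kcal/mol away, inside the margin. On the same geometries the more reliable ωB97M-V/def2-TZVP gives this step an electronic barrier of 29.8 kcal/mol.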